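The step is drawn as `C#[C:3][O:8]C/[C:1](O)=[C:7](/C)O>>C#[C:3][C@@:7](C)(O)[C@@:1]1(O)C[O:8]1`, where an ethynyl group sits on O8 through C3, a hydroxyl group and a methylene carbon sit on C1, and a hydroxyl group and a methyl group sit on C7. A class here gathers steps in which the same bonds change; in this step a carbon-carbon bond forms, a carbon-oxygen bond forms, a carbon-oxygen bond breaks and a carbon-carbon double bond becomes a single bond; its fellow members are steps that start from one molecule, from a public data set, recomputed here. In the steps of one class the same bonds change and the same ones share an atom; the members have at most 10 non-hydrogen atoms. The reactant is a single open chain, an enediol whose two hydroxyl-bearing carbons, C1 and C7, share the carbon-carbon double bond. O8 is an ether oxygen between C3 and the methylene carbon, and that methylene carbon links O8 to C1. C3 also carries the triple bond to a terminal carbon with one hydrogen. O8-C3 breaks and C7-C3 forms, which takes the ethynyl group from oxygen to carbon. C1-O8 forms, and C1-C7 drops to a single bond. At the saddle point the reacting atoms make up a ring of four atoms: C1, C7, C3 and O8. The product holds a new three-membered ring of C1, O8 and the methylene carbon. C1 now bears that ring's oxygen and its hydroxyl group, while C7 bears the ethynyl group, its methyl group and its hydroxyl group, and both are stereocentres as drawn. Electronic energies in the gas phase, barriers from the minimum at the reactant end of the path; both levels on geometries from B3LYP-D3(BJ)/def2-SVP. This step's barrier is 64.3 kcal/mol at M06-2X/def2-TZVP and 56.8 kcal/mol at ωB97M-V/def2-TZVP: it moves by -7.5 kcal/mol. The class's own record, 125 steps computed alike: a median move of -2.7 kcal/mol, eight of ten from -3.8 kcal/mol to -1.8 kcal/mol: this step lies under the lower end of that span. Take the barrier at M06-2X/def2-TZVP of a next step computed alike and add the median of its class; the barrier at ωB97M-V/def2-TZVP should lie within 1.1 kcal/mol of that: it held in eight of ten or more of these steps. Left as it stands, this step's 64.3 kcal/mol at M06-2X/def2-TZVP lies 7.5 kcal/mol from its barrier at ωB97M-V/def2-TZVP; the class's median added gives a sum of 61.6 kcal/mol, 4.8 kcal/mol away: outside the allowance. This step is itself among the 125 steps counted.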